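`Fc1cccc(-[c:6]2[cH:3][cH:4][c:11]([O:7][CH2:5][CH:1]=[CH2:8])[cH:2][cH:13]2)c1`

Two bonds have to be dealt with here: C4-C8 forms and O7-C5 breaks. The starting material is `[CH2:8]=[CH:1][CH2:5][O:7][c:11]1[cH:4][cH:3][c:6](-c2cccc(F)c2)[cH:13][cH:2]1`. Read the chain from the oxygen outward: O7 sits on the ring carbon C11, then comes the methylene carbon C5, then the alkene carbon C1, then the terminal alkene carbon C8. C4 is a ring carbon next to C11 and carries a hydrogen. C6, across the ring from C11, holds the fluorophenyl group, and that group plays no part in the list of changing bonds.

The product is `[CH2:5]=[CH:1][CH2:8][C@H:4]1[CH:3]=[C:6](c2cccc(F)c2)[CH:13]=[CH:2][C:11]1=[O:7]`. The allyl chain now hangs on C4 through C8, and C5 has become the terminal alkene carbon. C11 is now a ketone carbon. C4 keeps its hydrogen and is now a stereocentre. The ring is still six-membered, now with a ketone and two carbon-carbon double bonds.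

Seven further bonds change order in the same step. In the chain, C5-C1 rises to a double bond and C1-C8 drops to a single bond. Around the ring, C11-O7 rises to a double bond, C4-C11 and C4-C3 drop to single bonds, and C3-C6 and C13-C2 rise to double bonds. In the calculation the transition state is a chair, and its ring holds six atoms: C4, C8, C1, C5, O7 and C11. C4-C3, C3-C6 and C13-C2 are changing bonds outside that ring.

The two bonds to keep an eye on are C4-C8 and O7-C5, and by bond order is meant the Wiberg bond order in the IAO basis. Where along the path does the transition state lie? Do those two bonds change together, or one after the other? And how high is the climb to get there?

Now walk the path from the reactant end. What follows is electronic energy at B3LYP-D3(BJ)/def2-SVP in the gas phase wherever nothing else is named, with each barrier counted from the minimum at the reactant end of the path. The things to read at each stop are the distance and the bond order of C4-C8 and of O7-C5. At 4% of the stretch of the path in which the bonds change the electronic energy at B3LYP-D3(BJ)/def2-SVP in the gas phase is 13.1 kcal/mol above the minimum at the reactant end of the path, with C4-C8 at 2.61 Å (bond order 0.04), O7-C5 at 1.51 Å (0.87).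

From there the eye goes to the top of the climb. The transition state comes at 54% of the stretch of the path in which the bonds change, and judged by how far the bond changes have come, the transition state is central. The height of that top is the number a synthetic chemist looks for: the path's own figure is a barrier of 34.0 kcal/mol in electronic energy above the minimum at the reactant end of the path at B3LYP-D3(BJ)/def2-SVP in the gas phase, and the same top comes to a barrier of 39.9 kcal/mol in electronic energy above the minimum at the reactant end of the path at ωB97M-V/def2-TZVP//B3LYP-D3(BJ)/def2-SVP in the gas phase.

Next comes the question of order between the bond being made and the bond being broken. Along the path C4-C8 lags behind O7-C5. In numbers, O7-C5 is half changed at 39% of the stretch of the path in which the bonds change, and C4-C8 is half changed at 63% of that stretch. Is there a stopping place along the way, an intermediate between the two bond changes? The path runs in one stage.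

The end of the stretch is the place to look at the new bond C4-C8 again, and at what remains of O7-C5. At 100% of the stretch of the path in which the bonds change the electronic energy at B3LYP-D3(BJ)/def2-SVP in the gas phase is 19.4 kcal/mol above the minimum at the reactant end of the path, with C4-C8 at 1.64 Å (bond order 0.87), O7-C5 at 2.54 Å (0.04).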